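Notes to self, one step to walk through: `Fc1cc(F)cc([C:7](=[O:8])[N-:1][N+:5]#[C:9]c2ccccc2)c1>>Fc1cc(F)cc(-[c:7]2[o:8][c:9](-c3ccccc3)[n:5][n:1]2)c1`. Start with the neighbours of the reacting atoms. C7 carries a difluorophenyl ring, the doubly bonded O8 and the formally negative N1. N1 is joined to N5, which bears the formal positive charge and a triple bond to C9, and C9 carries a plain phenyl ring. C9 and O8 are the two ends of this chain, so closing it takes the new bond C9-O8. The product is a five-membered ring with both aryl groups still in place, one on C7 and one on C9. As drawn, from left to right, this step is a ring closure of an N-acyl nitrile imine to a 1,3,4-oxadiazole.

As drawn, one bond forms, C9-O8, and none breaks. The rest is a redrawing of the bonds along the chain, and the drawing alone gives no timing for that. Convention for everything below: the charges are IAO charges and the bond orders are of Wiberg's kind, in the IAO basis, at B3LYP-D3(BJ)/def2-SVP.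

Open questions, then. How long is C9-O8 at the saddle point, and how far has its bond order come? What have C7-O8, N1-C7 and C9-N5 done by then? Do the charges on the two closing atoms move? How high is the climb, and where does the step end?

Take the new bond. The optimised saddle point has C9-O8 measuring 2.30 Å at the transition state, and the closed ring has C9-O8 measuring 1.36 Å at the product end of the path. For its bond order, the saddle point shows C9-O8 with a bond order of 0.22 at the transition state, and C9-O8 stands at 17% of its change in bond order. This is an early transition state. Around the chain, the same structure has N1-C7 with a bond order of 1.23 at the transition state, C9-N5 with a bond order of 2.21 and C7-O8 with a bond order of 1.59.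

Now the charges on the closing atoms. The open chain has C9 with a charge of 0.11 e at the reactant end of the path and O8 with a charge of -0.48 e. The saddle point has C9 with a charge of 0.20 e at the transition state and O8 with a charge of -0.47 e.

On to the energies. What follows is free energy (harmonic, 1 atm) at ωB97M-V/def2-TZVP on geometries from B3LYP-D3(BJ)/def2-SVP in the gas phase wherever nothing else is named, with each barrier counted from the minimum at the reactant end of the path. The path runs in one stage. How high is it, and how much does the method matter? Keeping the structures of the saddle point and of the minima on both sides as B3LYP-D3(BJ)/def2-SVP gave them, the barrier in free energy (harmonic, 1 atm) above the minimum at the reactant end of the path in the gas phase is 7.7 kcal/mol at B3LYP-D3(BJ)/def2-SVP, 5.7 kcal/mol at B3LYP-D3(BJ)/6-31G(d), 8.1 kcal/mol at M06-2X/6-31G(d), 8.3 kcal/mol at ωB97X-D/def2-SVP and 6.3 kcal/mol at ωB97M-V/def2-TZVP. What does a continuum around the molecule do? Going from the gas phase to the SMD (solvation model based on density) continuum model of acetonitrile at B3LYP-D3(BJ)/def2-SVP, in electronic energy, raises the barrier, counted from the reactant at its lowest located minimum, by 1.9 kcal/mol. And the end of the step? The closed ring comes with a reaction energy in free energy (harmonic, 1 atm) between the minima at the two ends of the path at ωB97M-V/def2-TZVP//B3LYP-D3(BJ)/def2-SVP in the gas phase that comes to -35.8 kcal/mol.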